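`c12[C@@H:7](C)[N:3]([CH2:6]Cc2c(-c2ccc3c(n2)cccc3)no1)[C:1](=[O:5])[c:2]1[cH:4]cc(F)cc1`

Both sides of this step carry the same atoms and the same bonds: a ring through N3, C6 and C7 fused to an isoxazole, a quinoline on the isoxazole, a methyl on C7, and on N3 a carbonyl bearing a fluorophenyl ring with its fluorine para to C1.

`c12[C@@H:7](C)[N:3]([CH2:6]Cc2c(-c2ccc3c(n2)cccc3)no1)[C:1](=[O:5])[c:2]1[cH:4]cc(F)cc1`

What happens here is a turn around the carbon-nitrogen bond in a tertiary amide. The moving part is C1-N3, which joins the carbonyl carbon to the ring nitrogen, with O5 on C1 and with C6 and C7 on N3. Both energies and geometries are those of OrbMol v2, which is a neural network potential.

The forecaster had the structures, the kind of step and a remark on the starting form, and no number. It took C1-N3 as a partial double bond, with the barrier set by losing the donation from the nitrogen lone pair into the carbonyl. The aryl ring on C1, it reasoned, competed as a donor and already eased the demand on nitrogen, while the para fluorine changed little, so it went below an ordinary tertiary amide. It placed the methyl on C7 roughly axial, with the C7 hydrogen near the amide plane, and judged that this crowding raised the ground state a little and was partly relieved at the saddle point, where nitrogen pyramidalised. It saw the start as the better arrangement, with the bulkier C7 beside the small oxygen O5 and the methylene C6 facing the aryl ring, whereas the end pushed C7 against the twisted ring, with some offset from reduced repulsion between O5 and the isoxazole. It therefore committed to a small positive reaction energy. At the saddle point it had resonance lost and C1-N3 stretched toward a near single bond to a pyramidal nitrogen.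

Values are gas-phase electronic energy, measured from the starting form. The calculation finds a barrier of 8.2 kcal/mol. The path was followed from one initial conformer. The guess for the barrier, 14.0 kcal/mol, came out 5.8 kcal/mol too high. Counted from the start, the final form is 5.3 kcal/mol higher, and for end minus start the forecast was 1.0 kcal/mol, 4.3 kcal/mol too low. That leaves a barrier of 2.9 kcal/mol for the way back.

Now the geometry, atom by atom. The side of O5 is held by C7 in the starting form and by C6 in the final form. The torsion O5-C1-N3-C6 is about 135° in the starting form, 57° at the top of the barrier and about 10° in the final form. The torsion angle O5-C1-N3-C7 reads -67° at the top of the barrier, against about -5° in the starting form and about -130° in the final form. At the top of the barrier C7 and C6 straddle the carbonyl plane and lean toward O5. C1-N3 is 1.38 Å in the starting form, 1.44 Å at the top of the barrier and 1.39 Å in the final form. The guess for the axis at the saddle point, 1.45 Å, turned out 0.01 Å too long. The sum of the three bond angles at N3 is 349° in the starting form, about 330° at the top of the barrier and 347° in the final form. C1-O5 runs from 1.22 Å in the starting form to 1.21 Å at the top of the barrier and to 1.22 Å in the final form. C1-C2 turns as well on the way: the tilt about C1-C2, counted from flat, is about 35° in the starting form, about 0° at the top of the barrier and about 45° in the final form. Only one of the two paths over the top was calculated. A last note for these study pages, on where all the numbers above come from. OrbMol v2 approximates ωB97M-V in def2-TZVPD.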